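Bonds to make and break in `COC(=O)C[N+:8](=[CH2:4])[O-:5].C/[CH:2]=[CH:1]/C=O>>COC(=O)C[N:8]1[CH2:4][C@@H:1](C=O)[C@H:2](C)[O:5]1`: C4-C1 and O5-C2 form, while C4-N8 and C1-C2 each drops to a single bond. As drawn, from left to right, this step is a 1,3-dipolar cycloaddition of a nitrone to an alkene. On the left stands the nitrone. Its N8 carries a formal plus charge and three bonds: a double bond to the methylene carbon C4, a single bond to O5, which carries the formal minus charge, and a single bond to a methylene group bearing a methyl ester. The partner is a four-carbon aldehyde with a trans double bond between C1 and C2. C1 bears one hydrogen and the formyl group; C2 bears one hydrogen and a methyl group. C4 carries two hydrogens. On the right stands a single neutral molecule, with both formal charges gone. Its saturated five-membered ring runs N8, C4, C1, C2, O5 and back to N8, with the two ring heteroatoms side by side. The formyl group now sits on a ring carbon next to C4, the methyl group on a ring carbon next to O5, and the drawing fixes the configuration at C1 and at C2.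
By reaction energy is meant the difference between the separate, relaxed molecules of the two sides; both levels are run on one set of geometries, from B3LYP-D3(BJ)/def2-SVP; the comparison is of electronic energies in the gas phase. This step's reaction energy reads -22.0 kcal/mol at B3LYP/def2-SVP and -31.3 kcal/mol at B3LYP-D3(BJ)/def2-SVP: a shift of -9.3 kcal/mol. In this class, with 482 steps counted, shifts run from -9.0 kcal/mol to -6.1 kcal/mol in eight cases of ten, with a median of -7.4 kcal/mol; this step, one of those counted, lies under that span. With a further step of this class in hand, the class's rule gives that step's reaction energy at B3LYP-D3(BJ)/def2-SVP as the one at B3LYP/def2-SVP less 7.4 kcal/mol, with a margin of 1.6 kcal/mol (how far that span reaches from its median); it is the shift's spread that the margin measures: how near either level comes to the true value is another matter. On this step: -22.0 kcal/mol less 7.4 kcal/mol gives -29.4 kcal/mol; at B3LYP-D3(BJ)/def2-SVP the calculation gives -31.3 kcal/mol, 1.9 kcal/mol away, outside the margin.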